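`CC(=O)O/[CH:2]=[CH:5]\[CH:8]=[CH2:4].FC[CH:3]=[O:1]`

I have two bonds to make, C2-C3 and C4-O1, and the step as drawn is `CC(=O)O/[CH:2]=[CH:5]\[CH:8]=[CH2:4].FC[CH:3]=[O:1]>>CC(=O)O[C@@H:2]1[CH:5]=[CH:8][CH2:4][O:1][C@H:3]1CF`. No bond is drawn as breaking. C2-C5 drops to a single bond. C8-C4 drops to a single bond. C3-O1 drops to a single bond. C5-C8 rises to a double bond. The chain C2, C5, C8, C4 and the pair O1, C3 close one ring of six atoms, with the acetoxy group on C2 and the fluoromethyl group on C3. As drawn, from left to right, this step is a hetero-Diels-Alder reaction of a diene with a heterodienophile. The transition state is endo, and its reacting atoms form a ring of six atoms.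

Now I ask what "the barrier" of this one saddle point means. Which kind of energy do I quote? From which zero do I count? How far apart do those numbers lie? I take them one at a time, and I write each one down before I go on.

I start with the bare electronic energy, and I fix my convention: unless something else is named, barriers are counted from the separated molecules and given in electronic energy, in the gas phase, at ωB97M-V/def2-TZVP//B3LYP-D3(BJ)/def2-SVP. My starting number is a barrier that comes to 26.0 kcal/mol above the separated molecules, in electronic energy at ωB97M-V/def2-TZVP//B3LYP-D3(BJ)/def2-SVP in the gas phase. Now I move to zero-point energy. The saddle point then carries a barrier that comes to 28.7 kcal/mol above the separated molecules, in electronic energy with zero-point energy at ωB97M-V/def2-TZVP//B3LYP-D3(BJ)/def2-SVP in the gas phase. I step on to enthalpy, and my page now holds a barrier that comes to 27.3 kcal/mol above the separated molecules, in enthalpy at ωB97M-V/def2-TZVP//B3LYP-D3(BJ)/def2-SVP in the gas phase.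

The free energy of activation is the free energy of the saddle point minus that of the reactants in their standard state. I begin with the harmonic form, and I note a barrier that comes to 43.1 kcal/mol above the separated molecules, in free energy (harmonic, 1 atm) at ωB97M-V/def2-TZVP//B3LYP-D3(BJ)/def2-SVP in the gas phase. Next I turn to the treatment of low modes, which gives a barrier that comes to 43.0 kcal/mol above the separated molecules, in free energy (low modes after Grimme, 1 atm) at ωB97M-V/def2-TZVP//B3LYP-D3(BJ)/def2-SVP in the gas phase. The standard state is my last switch. With harmonic modes I write a barrier that comes to 41.2 kcal/mol above the separated molecules, in free energy (harmonic, 1 M) at ωB97M-V/def2-TZVP//B3LYP-D3(BJ)/def2-SVP in the gas phase. With the low modes treated as before, I commit to a barrier that comes to 41.1 kcal/mol above the separated molecules, in free energy (low modes after Grimme, 1 M) at ωB97M-V/def2-TZVP//B3LYP-D3(BJ)/def2-SVP in the gas phase.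

Where does the count start, with two partners on the page? I take the second zero, and I find a barrier that comes to 30.5 kcal/mol above the complex of the two partners, in electronic energy at ωB97M-V/def2-TZVP//B3LYP-D3(BJ)/def2-SVP in the gas phase. For free energy from the same zero I write a barrier that comes to 34.0 kcal/mol above the complex of the two partners, in free energy (low modes after Grimme, 1 M) at ωB97M-V/def2-TZVP//B3LYP-D3(BJ)/def2-SVP in the gas phase.

How far apart do the two zeros lie? Counted from the complex of the two partners the barrier in electronic energy at B3LYP-D3(BJ)/def2-SVP in the gas phase is 7.1 kcal/mol higher than counted from the separated molecules. Keep basis-set superposition in mind: with a double-zeta basis, partners that sit close use each other's basis functions, so the complex and the saddle point both come out a few kcal/mol too low relative to the separated molecules.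

One question remains: where does the step lead? The ring it closes is `CC(=O)O[C@@H]1C=CCO[C@H]1CF`. The step has a reaction energy of -17.8 kcal/mol between the minima at the two ends of the path, in electronic energy at B3LYP-D3(BJ)/def2-SVP in the gas phase. The step has a reaction energy of -21.8 kcal/mol between the minima at the two ends of the path, in electronic energy at ωB97M-V/def2-TZVP//B3LYP-D3(BJ)/def2-SVP in the gas phase.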